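Read off the structures in `Fc1ccc(/[C:1](=[NH+:2]\c2c3nc(C)cc(c3ccc2)OCc2ccccn2)C)cc1.C[c:6]1[nH:3]cc[cH:8]1.c1cccc(c1)OP([O-])(=O)Oc1ccccc1>>[C:6]1(C)=[NH+:3]C=C[C@H:8]1[C@:1]([NH:2]c1cccc2c1nc(C)cc2OCc1ccccn1)(C)c1ccc(F)cc1.c1cccc(OP(Oc2ccccc2)(=O)[O-])c1`, C1 carries a methyl group and a fluorophenyl group and is doubly bonded to N2, which bears one hydrogen and the fused ring system of the substrate. In the pyrrole ring, C8 is a ring carbon with one hydrogen; its neighbour C6 carries the methyl group and is bonded to N3, which bears a hydrogen. The diphenyl phosphate stands on both sides, unchanged as drawn.

As drawn, the step is an addition of an indole or pyrrole to an iminium ion, with a phosphate beside both.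

One bond forms, C1-C8. C1-N2 becomes a single bond, C8-C6 turns into a single bond, and C6-N3 turns into a double bond. The formal positive charge stands on N2 in the substrate and on N3 in the product. In the product C8 keeps its hydrogen, and N2 and N3 each keep theirs.

The forecaster reasoned that a beta position like C8 would be less nucleophilic than the free alpha position. It reasoned that attack would cost the ring its aromatic character with no deprotonation in this step to repay it. A fully substituted centre at C1 should add to the cost. It argued that a tightly paired phosphate would temper the iminium. Against these, the strongly activated iminium should help the step. The forecaster weighed these points for the barrier and expected the forming bond to be long at the transition state.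

How far apart are C1 and C8 in the transition structure? The optimised structure shows C1-C8 at 2.11 Å in the transition structure. The forecast of 2.10 Å for C1-C8 turned out 0.01 Å too short.

How far have the bonds changed there? GFN2-xTB supplied the Wiberg bond orders. For the bonds at C1, the saddle point shows a bond order of 0.37 for C1-C8 in the transition state and a bond order of 1.32 for C1-N2. For the bonds of the pyrrole ring, it shows a bond order of 1.25 for C8-C6 and a bond order of 1.41 for C6-N3. Next comes a C1-C8 distance of 1.60 Å at the path's product end.

How high is the step? The zero is the starting minimum, with gas-phase free energy (low modes treated after Grimme, 298 K, 1 atm), if nothing else is said; in that minimum the molecules form a single complex. OrbMol v2 (a neural network potential) supplied both geometries and energies. The climb comes out as a barrier of 22.1 kcal/mol. The blind forecast of 18.0 kcal/mol for the barrier proved 4.1 kcal/mol too low. The calculation closes the step with a reaction energy of 14.6 kcal/mol, from the first minimum to the last, where the products lie together as an ion pair. The path was followed from one initial conformer. The potential approximates ωB97M-V in def2-TZVPD. The energy of the saddle point was raised by four tenths of a kcal/mol, to match DFT on steps of this kind.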